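`C[C:8]#[N+:5][O-:2].C/[N:1]=[CH:4]/CC(F)(F)F>>C[C:8]1=[N:5][O:2][C@@H:4](CC(F)(F)F)[N:1]1C`

`[CH:8]#[N+:5][O-:2].C/[N:1]=[CH:4]/CC(F)(F)F>>C[N:1]1[CH:8]=[N:5][O:2][C@@H:4]1CC(F)(F)F`

Read from left to right, both reactions drawn here are of one class: each is a 1,3-dipolar cycloaddition of a nitrile oxide to an imine.

What stays the same in both reactions is the imine. Its nitrogen, N1, carries a methyl group, and its carbon, C4, carries one hydrogen and a trifluoroethyl group, which is a methylene joined to a trifluoromethyl group. The other partner in each case is a nitrile oxide, a chain of three atoms: C8, N5 and O2. C8-N5 is drawn as a triple bond, with a formal plus charge on N5 and a formal minus charge on O2. In the methyl member and the hydrogen member alike, two bonds form, C8-N1 and O2-C4, and none breaks. C8-N5 drops to a double bond, N1-C4 drops to a single bond, and the formal charges disappear. The one group that is changed sits on C8: a methyl group in the methyl member, a hydrogen in the hydrogen member. It stands directly on a reacting atom, the carbon that gains the new bond to N1. Each product is a neutral ring of five atoms, running from O2 through N5, C8, N1 and C4 back to O2, with the trifluoroethyl group still on C4.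

Gaps of 1.0 kcal/mol or less are left uncalled; both members' barriers are counted from the separated molecules; the numbers compared are electronic energies in the gas phase; the energies at both levels rest on the geometries optimised at B3LYP-D3(BJ)/def2-SVP.

For the methyl member the barrier at B3LYP/def2-SVP is 14.3 kcal/mol, for the hydrogen member it is 14.6 kcal/mol: the two lie 0.3 kcal/mol apart, too close to call.

At B3LYP-D3(BJ)/def2-SVP the barrier is 7.4 kcal/mol for the methyl member and 9.0 kcal/mol for the hydrogen member: the two lie 1.6 kcal/mol apart, and the methyl member has the lower barrier.

From B3LYP/def2-SVP to B3LYP-D3(BJ)/def2-SVP the methyl member's barrier moves by -6.9 kcal/mol and the hydrogen member's by -5.6 kcal/mol; with its sign, as the hydrogen member's barrier less the methyl member's, the gap reads +0.3 kcal/mol and then +1.6 kcal/mol: a move of 1.3 kcal/mol.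

For the 70 pairs counted in this class, which 61 reactions make up, by size, the median move is 7.5 kcal/mol for a barrier and 1.1 kcal/mol for a gap, and eight gaps of ten move by 1.8 kcal/mol or less; 50 of the pairs have a gap that is called at B3LYP/def2-SVP: at B3LYP-D3(BJ)/def2-SVP the order is kept in 47 of these, turned round in none and too close to call in 3; this pair is one of those counted.

When a further pair of the class is taken up, what the gap is at B3LYP/def2-SVP serves as the estimate at B3LYP-D3(BJ)/def2-SVP, and 1.8 kcal/mol is what eight of ten keep within; the barriers themselves move at least twice as far: 7.5 kcal/mol in the median against 1.1 kcal/mol; what is counted is how the change of level carries through a pair, not the error of either level.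

Worked on this pair: a move of 1.3 kcal/mol, within the 1.8 kcal/mol that eight of ten keep; the order of the two is too close to call at B3LYP/def2-SVP and called at B3LYP-D3(BJ)/def2-SVP, with the methyl member the lower.

How often such an estimate holds was counted on some computed cases of the class; for further cases it may hold less often.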